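Stand with me at the reactant end of the path, where every bond is still as drawn. The molecule is `[H]/N=C\[CH:3](C/[C:2](C)=[N:5]/[H])[NH2:9]`, and it will turn into `[H]/N=C\[C:3](C[CH:2](C)[NH2:5])=[N:9]/[H]`. Read the labels with care. C3 carries the hydrogen H3 and the amino nitrogen N9, and N9 carries H9. One methylene group further along the chain sits C2, which bears a methyl group and is doubly bonded to the imine nitrogen N5.

What has to happen? Two hydrogens change places. C3-H3 breaks and C2-H3 forms, so H3 goes from carbon to carbon. N9-H9 breaks and N5-H9 forms, so H9 goes from nitrogen to nitrogen. Along with that, C3-N9 rises to a double bond and C2-N5 drops to a single bond. The amine end becomes an imine and the imine end becomes an amine. At the transition state the reacting atoms form a ring of six atoms.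

That leaves you with three questions. Do the two hydrogens travel at once or one after the other? Where on the path does the transition state lie? And how high is the barrier?

Two conventions, and then we walk. For the energies, the level is B3LYP-D3(BJ)/def2-SVP in the gas phase and the energies are given in electronic energy, unless something else is named; a barrier is counted from the minimum at the reactant end of the path. For the bonds, by bond order is meant the Wiberg bond order in the IAO basis.

Now look at the two hydrogens on the way up, each between the atom it leaves and the atom it goes to. 26% into the stretch of the path in which the bonds change, the electronic energy at B3LYP-D3(BJ)/def2-SVP in the gas phase stands at 37.1 kcal/mol above the minimum at the reactant end of the path; C2-H3 is 1.80 Å long (bond order 0.10), N5-H9 is 1.77 Å long (0.11), C3-H3 is 1.28 Å long (0.72), N9-H9 is 1.04 Å long (0.80).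

Where is the top? In the calculation, the transition state lies at 48% of the stretch of the path in which the bonds change. How much has to be paid to get there? The path's own summit gives a barrier of 55.0 kcal/mol in electronic energy above the minimum at the reactant end of the path at B3LYP-D3(BJ)/def2-SVP in the gas phase. A single-point energy on the same geometries yields a barrier of 63.4 kcal/mol in electronic energy above the minimum at the reactant end of the path at ωB97M-V/def2-TZVP//B3LYP-D3(BJ)/def2-SVP in the gas phase.

Go on past the summit and turn your eyes to H9, the hydrogen between the two nitrogens, and then check where H3 stands by now. 74% into the stretch of the path in which the bonds change, the electronic energy at B3LYP-D3(BJ)/def2-SVP in the gas phase stands at 40.0 kcal/mol above the minimum at the reactant end of the path; C2-H3 is 1.15 Å long (bond order 0.84), N5-H9 is 1.32 Å long (0.54), C3-H3 is 2.01 Å long (0.05), N9-H9 is 1.34 Å long (0.38).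

You can pin each transfer to a mark on the path. For the carbon side, C3-H3 is half changed at 40% of the stretch of the path in which the bonds change, and C2-H3 is half changed at 46% of that stretch. For the nitrogen side, N9-H9 is half changed at 71% of that stretch, and N5-H9 is half changed at 71% of that stretch.

What of the two bonds to H9, taken as a pair? The computed path shows that along the path N9-H9 and N5-H9 change together.

Is there a resting place between the two transfers? As computed, the path runs in one stage.

So which hydrogen goes and which one waits? On the sequence the answer is that along the path C3-H3 changes before N9-H9.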